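`C[N+:3](C)([O-:7])[CH2:6]/[CH:2]=[CH:4]/c1cc(F)cc(F)c1`

Start at the nitrogen of the drawn reactant. N3 carries a positive charge and four groups: two methyl groups, the negatively charged oxygen O7 and the methylene carbon C6. C6 is joined to C2, C2 is double-bonded to C4, and C4 holds a phenyl ring with two fluorine atoms on it. The oxygen therefore sits on the nitrogen at one end of a three-carbon chain, and the ring sits at the other end.

The step as drawn is `C[N+:3](C)([O-:7])[CH2:6]/[CH:2]=[CH:4]/c1cc(F)cc(F)c1>>C[N:3](C)[O:7][C@H:4](c1cc(F)cc(F)c1)[CH:2]=[CH2:6]`. The step drawn here, read from left to right, is a [2,3]-Meisenheimer rearrangement of an allylic amine oxide. Reading the two sides, C4-O7 forms and C6-N3 breaks, while C2-C6 rises to a double bond and C4-C2 drops to a single bond. The oxygen ends up on the carbon that bears the ring, and the nitrogen stays on the oxygen with its two methyl groups.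

The saddle point and the minima on both sides were optimised at B3LYP-D3(BJ)/def2-SVP. Every other level here is a single point on those structures. Two questions are open. How high is the barrier for this step? And how far does that number differ from level to level?

Barriers are counted from the reactant at its lowest located minimum; unless something else is named they are given in electronic energy, in the gas phase, at B3LYP-D3(BJ)/def2-SVP. For the level of the optimisation, the calculation gives a 9.1 kcal/mol barrier in electronic energy above the reactant at its lowest located minimum at B3LYP-D3(BJ)/def2-SVP in the gas phase. The step comes with a reaction energy of -12.7 kcal/mol in electronic energy between the separate, relaxed molecules of the two sides at B3LYP-D3(BJ)/def2-SVP in the gas phase.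

Now the single points, level by level. The next entry is an 11.8 kcal/mol barrier in electronic energy above the reactant at its lowest located minimum at B3LYP/6-31G(d)//B3LYP-D3(BJ)/def2-SVP in the gas phase. Beside it stands a reaction energy of -12.7 kcal/mol in electronic energy between the separate, relaxed molecules of the two sides at B3LYP/6-31G(d)//B3LYP-D3(BJ)/def2-SVP in the gas phase. Set against B3LYP-D3(BJ)/def2-SVP, B3LYP/6-31G(d)//B3LYP-D3(BJ)/def2-SVP raises the barrier, counted from the reactant at its lowest located minimum, by 2.7 kcal/mol, both in electronic energy in the gas phase.

Another basis set comes next, and with it an 11.4 kcal/mol barrier in electronic energy above the reactant at its lowest located minimum at B3LYP-D3(BJ)/def2-TZVP//B3LYP-D3(BJ)/def2-SVP in the gas phase. The two sides of the step then have a reaction energy of -8.7 kcal/mol in electronic energy between the separate, relaxed molecules of the two sides at B3LYP-D3(BJ)/def2-TZVP//B3LYP-D3(BJ)/def2-SVP in the gas phase. Set against B3LYP-D3(BJ)/def2-SVP, B3LYP-D3(BJ)/def2-TZVP//B3LYP-D3(BJ)/def2-SVP raises the barrier, counted from the reactant at its lowest located minimum, by 2.3 kcal/mol, both in electronic energy in the gas phase.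

Two further levels remain, each with a functional of its own. The calculation has a 21.9 kcal/mol barrier in electronic energy above the reactant at its lowest located minimum at M06-2X/def2-TZVP//B3LYP-D3(BJ)/def2-SVP in the gas phase. For the overall step it has a reaction energy of -9.9 kcal/mol in electronic energy between the separate, relaxed molecules of the two sides at M06-2X/def2-TZVP//B3LYP-D3(BJ)/def2-SVP in the gas phase. Set against B3LYP-D3(BJ)/def2-SVP, M06-2X/def2-TZVP//B3LYP-D3(BJ)/def2-SVP raises the barrier, counted from the reactant at its lowest located minimum, by 12.8 kcal/mol, both in electronic energy in the gas phase.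

The last level brings an 18.7 kcal/mol barrier in electronic energy above the reactant at its lowest located minimum at ωB97X-D/6-311+G(d,p)//B3LYP-D3(BJ)/def2-SVP in the gas phase. Its figure for the overall step is a reaction energy of -9.8 kcal/mol in electronic energy between the separate, relaxed molecules of the two sides at ωB97X-D/6-311+G(d,p)//B3LYP-D3(BJ)/def2-SVP in the gas phase. Set against B3LYP-D3(BJ)/def2-SVP, ωB97X-D/6-311+G(d,p)//B3LYP-D3(BJ)/def2-SVP raises the barrier, counted from the reactant at its lowest located minimum, by 9.6 kcal/mol, both in electronic energy in the gas phase.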